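In the step `Cc1ccc([N+:5]([BH-:4](C)C)=[CH2:9])cc1>>Cc1ccc([N:5]([B:4](C)C)[CH3:9])cc1`, how far has H4 travelled at the transition state, and what does the passage cost?

As drawn, from left to right, this step is a hydride shift from boron to carbon in the Lewis adduct of a borane and an imine. The step starts from the Lewis adduct of the borane and the imine, and the B-N bond stays; the saddle point and the path are computed here for that adduct alone, in the gas phase.

The answer starts from the drawing. On the left, N5 carries three groups: a benzene ring with a methyl group para to N5, the methylene carbon C9 through a double bond, and B4 through a single bond. B4 holds two methyl groups and H4. On the right, the former H4 stands on C9, which has become a methyl group on N5, and B4 still holds its two methyl groups and its bond to N5. One bond has to form, H4-C9, and one has to break, B4-H4. C9-N5 drops to a single bond. B4 and C9 are both bonded to N5, so H4 passes between two neighbours of the same atom.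

By bond order is meant the Wiberg bond order in the IAO basis, by charge the IAO charge, at B3LYP-D3(BJ)/def2-SVP. The drawing puts a formal positive charge on N5 and a formal negative charge on B4, and the product drawing has neither. Three questions stay open. Where does the saddle point lie between the two ends? What happens to the bonds around N5 on the way there? How high is the barrier?

The path begins with B4-H4 at 1.23 Å at the reactant end of the path and finishes with H4-C9 at 1.10 Å at the product end of the path. The saddle point shows lengths of 1.94 Å for H4-C9 and 1.26 Å for B4-H4 at the transition state. In terms of bond order, H4-C9 stands at 10% of its change in bond order, and B4-H4 stands at 18% of its change in bond order. On average the two forming and breaking bonds stand at 14% of their change in bond order, and this is an early transition state. The two bonds in question have an H4-C9 bond order of 0.10 at the transition state and a B4-H4 bond order of 0.78.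

The bonds on N5 carry a C9-N5 bond order of 1.53 and a B4-N5 bond order of 0.51.

What do the moving hydrogen and its boron carry on the way to that point? H4 goes with a charge of -0.07 e on H4 at the reactant end of the path and a charge of -0.01 e on H4 at the transition state. B4 has a charge of -0.01 e on B4 at the reactant end of the path and a charge of 0.09 e on B4 at the transition state.

As for the course of the step, the path runs in one stage.

Now the energy. The setting, unless another is named: electronic energy, ωB97X-D/def2-TZVP//B3LYP-D3(BJ)/def2-SVP, the gas phase, with a barrier measured from the minimum at the reactant end of the path. The calculation finds a barrier that comes to 25.4 kcal/mol in electronic energy above the minimum at the reactant end of the path at ωB97X-D/def2-TZVP//B3LYP-D3(BJ)/def2-SVP in the gas phase. The step closes with a -39.1 kcal/mol reaction energy in electronic energy between the minima at the two ends of the path at ωB97X-D/def2-TZVP//B3LYP-D3(BJ)/def2-SVP in the gas phase.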